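Let us begin with what the board shows. We draw the step as `COC(=O)[CH2:1][C:9](C)(C)[N+:6](C)(C)[O-:4]>>COC(=O)[CH:1]=[C:9](C)C.C[N:6](C)[OH:4]`. O4 sits on N6 and carries the formal negative charge, while N6 carries the formal positive charge and two methyl groups. N6 is bonded to C9, which bears two methyl groups of its own and joins C1. C1 holds H1 and the methoxycarbonyl group. Our second reactant, `C[C:9](C)([CH2:1]C(F)(F)F)[N+:6](C)(C)[O-:4]`, has the same skeleton with a trifluoromethyl group on C1 in place of the ester group. The one change stands on an atom that loses a bond. H1-C1 breaks, H1-O4 forms and C9-N6 breaks. C1-C9 rises to a double bond.

The forecaster expected negative charge to build on C1 during the transfer of H1 to O4. It reasoned that the ester group would spread this charge onto its carbonyl oxygen and that it would conjugate with the forming double bond. It argued that the trifluoromethyl group would withdraw charge only inductively and that it would offer no conjugation. The forecaster concluded that the methoxycarbonyl member would have the lower barrier and that the gap could be given as a figure.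

Unless something else is named, an energy here is an electronic energy at ωB97M-V/def2-TZVP on geometries from B3LYP-D3(BJ)/def2-SVP in the gas phase and a barrier is counted from the reactant at its lowest located minimum. The blind forecast that the methoxycarbonyl member would have the lower barrier holds: the barrier in electronic energy above the reactant at its lowest located minimum at ωB97M-V/def2-TZVP//B3LYP-D3(BJ)/def2-SVP in the gas phase for the methoxycarbonyl member, 14.8 kcal/mol, is lower than that for the trifluoromethyl member, 19.9 kcal/mol. Now the size of the difference. The blind forecast of 4.0 kcal/mol for the gap by which the methoxycarbonyl member would lie below the other, both barriers taken in electronic energy above the reactant at its lowest located minimum at ωB97M-V/def2-TZVP//B3LYP-D3(BJ)/def2-SVP in the gas phase, came out 1.1 kcal/mol too small, which counts as a hit. In the calculation, the barrier in electronic energy above the reactant at its lowest located minimum at ωB97M-V/def2-TZVP//B3LYP-D3(BJ)/def2-SVP in the gas phase of the methoxycarbonyl member lies 5.1 kcal/mol below that of the trifluoromethyl member.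

Now the transition states. The one of the methoxycarbonyl member is s-cis: the oxygen of the carbonyl group on C1 lies on the same side of its bond to C1 as the forming double bond C1-C9. The varied group stands on C1. The bond to ask about next is H1-C1. H1-C1 at the transition state of the methoxycarbonyl member, 1.40 Å, is longer than that bond at the transition state of the trifluoromethyl member, 1.33 Å. On the oxygen side of the moving hydrogen, H1-O4 at the transition state of the methoxycarbonyl member, 1.22 Å, is shorter than that bond at the transition state of the trifluoromethyl member, 1.26 Å. We also want to know how far each bond has come. By bond order is meant the Wiberg bond order in the IAO basis, at B3LYP-D3(BJ)/def2-SVP. The two members are about the same in the share of its change in bond order that H1-O4 has made and the share of its change in bond order that H1-C1 has made, all at the transition state.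

That leaves C9-N6, the bond on the neighbouring carbon. C9-N6 at the transition state of the methoxycarbonyl member, 1.81 Å, is shorter than that bond at the transition state of the trifluoromethyl member, 2.11 Å. By bond order, the share of its change in bond order that C9-N6 has made at the transition state of the trifluoromethyl member, 50%, is larger than that at the transition state of the methoxycarbonyl member, 25%.

We take each transition state on its own terms. At the transition state of the methoxycarbonyl member, H1-C1 and H1-O4 are about equally far along, and at the transition state of the methoxycarbonyl member, C9-N6 is less advanced than H1-O4. Turning to the trifluoromethyl member, at the transition state of the trifluoromethyl member, H1-O4, H1-C1 and C9-N6 are about equally far along. As for the place on the path, the transition state is central in both members.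

Where does each step end? The reaction energy in electronic energy between the separate, relaxed molecules of the two sides at ωB97M-V/def2-TZVP//B3LYP-D3(BJ)/def2-SVP in the gas phase for the trifluoromethyl member, 3.0 kcal/mol, and that for the methoxycarbonyl member, 2.5 kcal/mol, are about the same.

Does the H1-C1 distance at the transition state go along with the barrier in this pair?

In this pair the lower barrier in electronic energy above the reactant at its lowest located minimum at ωB97M-V/def2-TZVP//B3LYP-D3(BJ)/def2-SVP in the gas phase goes with the longer H1-C1 distance at the transition state.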